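Start with the drawing, and with the groups that sit on the reacting atoms: `N#C[C@@H:1]1[O:3][CH2:2][CH2:6]1>>[CH2:2]=[CH2:6].N#C[CH:1]=[O:3]`.

The class of this step gathers steps that start from one molecule, drawn from two public data sets and recomputed alike, in each of which, as here, a carbon-carbon bond breaks, a carbon-oxygen bond breaks, a carbon-carbon single bond becomes a double bond and a carbon-oxygen single bond becomes a double bond. In the steps of one class the same bonds change and the same ones share an atom; the members have at most 9 non-hydrogen atoms.

What do you have on the left? You have an oxetane, a ring of four atoms with one oxygen and three carbons, and going round it you meet C1, O3, C2 and C6. C1 carries a cyano group and one hydrogen, and it is a stereocentre as drawn. It is bonded to the ring oxygen O3 and to C6. C2 and C6 are both methylene groups, with C2 joined to O3 and C6 joined to C1. Which group stands out on this ring? The cyano group does, attached directly to C1, and every other ring substituent is a hydrogen.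

Now, which bonds change? Two bonds on opposite sides of the ring break: C1-C6 and C2-O3. At the saddle point, the reacting atoms form a ring of four atoms. What is new on the right? One molecule has become two. C6-C2 rises to a double bond, and you have ethylene, with two hydrogens on each carbon. C1-O3 rises to a double bond, and you have formyl cyanide, where C1 bears the oxygen, the cyano group and its hydrogen, and is no longer a stereocentre.

Electronic energies in the gas phase, barriers from the minimum at the reactant end of the path; both levels on geometries from B3LYP-D3(BJ)/def2-SVP. 70.8 kcal/mol at M06-2X/def2-TZVP, 68.9 kcal/mol at ωB97M-V/def2-TZVP: this step's barrier moves by -1.9 kcal/mol between the two. Among the 99 steps of its class computed alike the median move is -0.9 kcal/mol; between -1.5 kcal/mol and +0.7 kcal/mol lie eight of ten: this step lies under the lower end of that span. A median move of -0.9 kcal/mol against an allowance of 1.6 kcal/mol: on a next step of this class computed alike the median settles little; the barrier at M06-2X/def2-TZVP with the median added came within that allowance of the barrier at ωB97M-V/def2-TZVP in eight of ten or more of these steps. Taken as it is, this step's barrier at M06-2X/def2-TZVP misses the one at ωB97M-V/def2-TZVP by 1.9 kcal/mol; once the median is added the distance is 1.0 kcal/mol (the sum: 69.9 kcal/mol): within the allowance; that allowance is the span's longer side from the median: a step can lie beyond the end nearer the median and within the allowance. This step is one of the 99 steps counted.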